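`CC(C)(Br)[CH:9]=[O+:2][BH3-:6]`

Two bonds at H6 have to change in `CC(C)(Br)[CH:9]=[O+:2][BH3-:6]>>CC(C)(Br)[CH2:9][O:2][BH2:6]`. H6-C9 forms. B6-H6 breaks, and H6 passes from boron to carbon within one molecule. That molecule is an aldehyde whose carbonyl oxygen O2 carries a boron atom, and the drawing places a formal positive charge on O2 and a formal negative charge on B6. B6 bears three hydrogens, H6 among them. C9 is doubly bonded to O2 and bears one hydrogen of its own. Its remaining neighbour is a saturated carbon that carries a bromine atom and two methyl groups, with no hydrogen on it. In the same step C9-O2 drops to a single bond. The product is a neutral molecule with no formal charges: C9 is now a methylene carbon bearing the former H6 beside its own hydrogen, and B6 bears two hydrogens, with O2 as its third neighbour. 44 reactions that we have computed ourselves make up a card (the numbers of one class's reactions, counted together) of this reaction's class: each is, as drawn, a hydride shift from boron to carbon in the Lewis adduct of a borane and a carbonyl compound; without exception they start from the adduct of formaldehyde, an aldehyde whose formyl group stands on a saturated carbon, methyl glyoxylate, or a ketone, and borane or dimethylborane, and have their barrier counted from that adduct, not from the free reactants. All energies here are electronic, at ωB97M-V/def2-TZVP//B3LYP-D3(BJ)/def2-SVP in the gas phase, and a barrier is measured from the minimum at the reactant end of the path. The barriers on the card centre on a median of 13.2 kcal/mol and, for eight of ten, stay between 11.0 kcal/mol and 14.8 kcal/mol. With each member left out in turn, the median of the others misses its barrier by 1.1 kcal/mol on the mean and comes within two kcal/mol for 82% of them. The estimate for this reaction is 13.2 kcal/mol: the median of the members beside it. Computed, this reaction's barrier comes to 12.3 kcal/mol. This reaction's barrier falls inside the span of eight of ten of the card's barriers. By 0.9 kcal/mol the estimate is too high: a miss about as large as the card's mean error, 1.1 kcal/mol. At the saddle point, in eight of ten of the card's reactions H6-C9 measures between 1.95 Å and 2.12 Å; the card's estimate is 2.06 Å, the calculated length 2.11 Å; in eight of ten of the card's reactions B6-H6 measures between 1.24 Å and 1.26 Å; the card's estimate is 1.24 Å, the calculated length 1.24 Å.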